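`C[c:10]1[n:7][n:5][cH:11][n:1][n:6]1.CS[CH:9]=[CH2:2]`

A methyl group sits on C10 and a hydrogen on C11 of `C[c:10]1[n:7][n:5][cH:11][n:1][n:6]1`; in `CS[CH:9]=[CH2:2]`, a methylthio group and a hydrogen sit on C9, and C2 is a methylene end. The product side holds one molecule, `CS[C@H:9]1[C@@H:11]2[N:5]=[N:7][C@@:10](C)([N:6]=[N:1]2)[CH2:2]1`.

The step drawn here, read from left to right, is a Diels-Alder reaction of an azine with an alkene.

What are the two starting molecules? The azine is a six-membered ring of four nitrogen atoms and two carbon atoms, with the nitrogens in two adjacent pairs. The alkene is methyl vinyl sulfide.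

Which bonds are new? C10-C2 forms and C11-C9 forms. The ring carbon with the methyl group takes the methylene end, and the ring carbon with the hydrogen takes the carbon that bears sulfur.

Which bonds are gone, and which change? No bond breaks. C2-C9 drops to a single bond, as do C10-N6, C10-N7, N1-C11 and N5-C11. N7-N5 and N6-N1 each rise to a double bond.

What does the product look like? C10 and C11 are bridgeheads, linked through N7-N5, through N6-N1 and through C2-C9.

One set of geometries, optimised at B3LYP-D3(BJ)/def2-SVP, serves both levels; each reaction energy is taken between the separate, relaxed molecules of the two sides; the energies are electronic, in the gas phase.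

For this step the calculation gives a reaction energy of -20.4 kcal/mol at B3LYP-D3(BJ)/def2-SVP and of -14.8 kcal/mol at B3LYP-D3(BJ)/def2-TZVP; that is a shift of +5.6 kcal/mol.

In this class, with 586 steps counted, the median shift is +6.0 kcal/mol, with eight of ten between +5.1 kcal/mol and +7.5 kcal/mol; this step is among those counted and lies inside that span.

With a further step of this class in hand, the class's rule gives that step's reaction energy at B3LYP-D3(BJ)/def2-TZVP as the one at B3LYP-D3(BJ)/def2-SVP plus 6.0 kcal/mol, give or take 1.5 kcal/mol, that span's farthest reach from its median; the margin tells how well the one level can stand in for the other in this class, not how accurate either is.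

Worked on this step, -20.4 kcal/mol plus 6.0 kcal/mol makes -14.4 kcal/mol; the value computed at B3LYP-D3(BJ)/def2-TZVP is -14.8 kcal/mol, a gap of 0.4 kcal/mol, inside the margin. With the geometries unchanged, a better level, ωB97M-V/def2-TZVP, gives this step a reaction energy of -23.1 kcal/mol.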